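Student: How far apart do the two computed barriers of this step lie, and what margin do I allow on a next step of its kind?

Tutor: Begin with what sits at the reacting atoms in `[BH3-:8][NH3+:7].COC[C:3](c1ccoc1)=[O:6]>>[BH2:8][NH2:7].COC[C@H:3](c1ccoc1)[OH:6]`. As drawn, from left to right, this step is a transfer of two hydrogens from an amine borane to a carbonyl group. In the amine borane, B8 carries a formal negative charge and three hydrogens, H8 among them. N7, bonded to B8, carries a formal positive charge and three hydrogens, H7 among them. The other molecule is a ketone: its carbonyl carbon C3 is double-bonded to O6 and bears a methoxymethyl group and a furan ring, a five-membered ring with one oxygen, joined to C3 through a ring carbon that is not bonded to that oxygen. H8 passes from boron to carbon: B8-H8 breaks and H8-C3 forms. H7 passes from nitrogen to oxygen: H7-N7 breaks and H7-O6 forms. C3-O6 drops to a single bond. C3 is now a stereocentre bearing the former H8 and a hydroxyl group, while B8 and N7 each bear two hydrogens and no formal charge.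

The geometries come from B3LYP-D3(BJ)/def2-SVP; the barriers, electronic energies in the gas phase, count from the separated molecules. This step's barrier is 7.6 kcal/mol at B3LYP/def2-SVP and 2.8 kcal/mol at B3LYP-D3(BJ)/def2-SVP: it moves by -4.8 kcal/mol. Its class, 53 steps computed alike, has a median of -5.6 kcal/mol for that change, with eight of ten from -6.5 kcal/mol to -4.8 kcal/mol: this step lies at the upper edge of that span. The barrier at B3LYP/def2-SVP with the class's median added came within 0.9 kcal/mol of the barrier at B3LYP-D3(BJ)/def2-SVP in eight of ten or more of these steps: allow for as much on a next step of the class. If nothing is added, this step's barrier at B3LYP/def2-SVP is 4.8 kcal/mol off the one at B3LYP-D3(BJ)/def2-SVP; with the median added the sum reads 2.0 kcal/mol and misses by 0.8 kcal/mol: within the allowance. This step is one of the 53 steps counted.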